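Notes to self on `C[C:2](N)([NH2:1])[CH:6](C)C[CH:7]=[O:5]>>[H]/[N:1]=[C:2](/C)N.C[CH:6]1C[CH:7]1[OH:5]`. Read the drawing before anything else. The reactant `C[C:2](N)([NH2:1])[CH:6](C)C[CH:7]=[O:5]` has C2 bearing a methyl group and two amino groups; one of these is N1, which holds H1. C2 is bonded to C6, which bears a methyl group and a methylene group. That methylene group links C6 to the aldehyde carbon C7, which is double-bonded to O5. The products are `[H]/[N:1]=[C:2](/C)N` and `C[CH:6]1C[CH:7]1[OH:5]`, the second with a three-membered ring.

Bookkeeping from the drawings: C2-C6 breaks and N1-H1 breaks. C6-C7 forms and O5-H1 forms. C2-N1 rises to a double bond, and C7-O5 drops to a single bond. The reacting atoms form a ring of six at the transition state.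

What would one guess from the structures alone? The forecaster reasoned that the two amino groups on C2 would support positive charge there, so that C2-C6 should be strongly stretched at the saddle point. It reasoned that C6 would have to bend over C7 at a sharp angle to close a three-membered ring, so the new bond should be only a weak partial bond there. The forecaster concluded that the cleavage of C2-C6 would be further along than the closing of C6-C7. The forecaster expected a high barrier, because four bonds would change at once, charge would separate without a medium to support it, and a small ring would have to close.

The energies are electronic energies at B3LYP-D3/TZVP in the gas phase, each side as the set optimised it, each molecule on its own: the energies and the saddle point come from the RGD1 data set, which assigned the saddle point to this reaction with a trained classifier and reports no path followed from it at a DFT level. Ours are the bond orders (Wiberg, IAO basis) and the IAO charges, at B3LYP-D3(BJ)/def2-SVP on the set's geometries.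

How long are the four bonds at the saddle point? The optimised structure has 1.97 Å for C6-C7 and 1.60 Å for O5-H1 and 2.59 Å for C2-C6 and 1.06 Å for N1-H1 at the transition state. For the breaking carbon-carbon bond, the forecast of 2.40 Å for C2-C6 came out 0.19 Å too short. The forecast of 2.05 Å for C6-C7 came out 0.08 Å too long, which counts as a hit.

How far has each bond come? On the carbon skeleton, C2-C6 has made 75% of its change in bond order, and C6-C7 has made 46% of its change in bond order. Setting these two side by side, the forecast that C2-C6 would be further along than C6-C7 at the transition state holds: C2-C6 is further along than C6-C7 at the transition state; by the shares of their change, 75% for C2-C6 and 46% for C6-C7. The hydrogen transfer is the other question: N1-H1 has made 19% of its change in bond order, and O5-H1 has made 17% of its change in bond order. In bond orders, the bond order of C2-C6 at the transition state, 0.23, is smaller than that of N1-H1, 0.74. As a single figure for the four, on average the four forming and breaking bonds stand at 39% of their change in bond order at the transition state, and the saddle point is early. The spread among them is captured by a synchronicity of 0.64 at the transition state.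

Now the energies. The climb comes out as a barrier of 50.7 kcal/mol above the reactant. On that height, the blind forecast of 68.0 kcal/mol for the barrier came out 17.3 kcal/mol too high. Comparing the two sides, the calculation gives a reaction energy that comes to 24.9 kcal/mol. For the way back there is a reverse barrier above the separate products that comes to 25.8 kcal/mol.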